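`Br[C:3]([CH:5]=[CH2:7])=[CH2:6].CC[CH:9]=[O:4]`

Two bonds have to be made, and each joins one molecule to the other: C6-C9 forms and C7-O4 forms. No bond breaks outright as drawn, but the double bonds shift: C9-O4 drops to a single bond, C6-C3 drops to a single bond, C5-C7 drops to a single bond, and C3-C5 rises to a double bond. The four-carbon molecule is the diene `[CH2:7]=[CH:5][C:3](=[CH2:6])Br`, an open chain running C6, C3, C5, C7 with a bromine on C3. C6 and C7 are its two methylene ends, and these are the carbons that react. C5 carries one hydrogen. C3 carries the bromine and no hydrogen, and it stands right next to C6, so the bromine sits one atom along from a reacting end. The other molecule is the aldehyde `CC[CH:9]=[O:4]`, propanal. Its carbonyl carbon C9 carries a hydrogen and an ethyl group, and its oxygen O4 carries nothing else. The ethyl group therefore sits directly on a reacting atom. At the transition state the reacting atoms form a ring of six atoms, and the arrangement is endo.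

The product is `CC[C@H:9]1[CH2:6][C:3](Br)=[CH:5][CH2:7][O:4]1`, a dihydropyran. Its six-membered ring runs O4, C9, C6, C3, C5, C7 and back to O4. The ethyl group ends up on C9, next to the ring oxygen, and keeps the aldehyde's hydrogen beside it on that carbon. C9 is now a stereocentre, drawn with one configuration. C6 is a ring methylene between C9 and C3. The bromine stays on C3, now one end of the only ring double bond, and C5 at the other end keeps its hydrogen. C7 is the other ring methylene, between C5 and O4.

This reaction's class has a card, which rests on 30 reactions of our own computing; each is, as drawn, a hetero-Diels-Alder reaction of a diene with a heterodienophile, and has a path that joins its two ends; all of them pair a 2-substituted open-chain diene with an aliphatic aldehyde. At ωB97M-V/def2-TZVP//B3LYP-D3(BJ)/def2-SVP in the gas phase, all energies are electronic; a barrier counts from the separated molecules. The card's median barrier is 27.0 kcal/mol, and eight of ten of its barriers lie between 19.1 kcal/mol and 29.4 kcal/mol. Tried on its own members, each left out in turn, the median of the others misses the calculated barrier by 2.6 kcal/mol on the mean; 60% of these estimates lie within two kcal/mol. Left out in its turn, this reaction is given 27.0 kcal/mol. The barrier from the calculation itself is 25.4 kcal/mol. Against the card's middle eight tenths this barrier lies inside the span. The estimate came out 1.6 kcal/mol too high, a miss smaller than the card's mean error of 2.6 kcal/mol. At the saddle point, C6-C9 measures 2.03 Å to 2.10 Å in eight of ten of the card's reactions, 2.06 Å by the card's estimate and 2.08 Å in the calculation; C7-O4 measures 1.95 Å to 2.04 Å in eight of ten of the card's reactions, 2.00 Å by the card's estimate and 1.99 Å in the calculation. As judged by how far its bonds have changed, the saddle point is central.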